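The methoxymethyl member: `C[C:4]#[N+:9][O-:2].COC[C:5]#[CH:3]>>COC[c:5]1[c:4](C)[n:9][o:2][cH:3]1`. The dimethoxyboryl member: `C[C:4]#[N+:9][O-:2].COB(OC)[C:5]#[CH:3]>>COB(OC)[c:5]1[c:4](C)[n:9][o:2][cH:3]1`. The pair shown is made of two reactions of a single class: each time, from left to right as drawn, a 1,3-dipolar cycloaddition of a nitrile oxide to an alkyne.

The one change between the two reactions is the group on C5: a methoxymethyl group in the methoxymethyl member, a dimethoxyboryl group in the dimethoxyboryl member. Left-hand side, in both: two molecules. One is the nitrile oxide, with a methyl group on C4, C4 triple-bonded to N9 and N9 bonded to O2; N9 carries a positive formal charge, O2 a negative one. The other is a terminal alkyne, with C5 triple-bonded to C3, a hydrogen on C3 and the varied group on C5. Right-hand side, in both: one molecule, with a five-membered ring of C3, O2, N9, C4 and C5, and the formal charges are gone. Two bonds form, C4-C5 and O2-C3. No bond between labelled atoms is gone: C4-N9 and C5-C3 are triple bonds on the left and ring bonds on the right. The group sits directly on C5 on both sides, through a methylene carbon in the methoxymethyl member and through boron in the dimethoxyboryl member. On the left, C5 is the alkyne carbon bonded to C3. On the right, C5 is the ring carbon between C3 and C4, so the group stands on one end of the new bond C4-C5 and next to C3, an end of the new bond O2-C3.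

For both members the reaction energy is taken between the separate, relaxed molecules of the two sides, right-hand side less left-hand side; two reaction energies within 1.0 kcal/mol of each other are too close to call; otherwise the more negative one is named as the lower; structures are not part of the comparison: reactants and products are those optimised at B3LYP-D3(BJ)/def2-SVP for both levels; only the level changes; the reaction energies stay electronic and in the gas phase. The reaction energies at M06-2X/def2-TZVP are -79.6 kcal/mol (the methoxymethyl member) and -76.9 kcal/mol (the dimethoxyboryl member); the methoxymethyl member's reaction energy is the lower of the two, by 2.7 kcal/mol. At ωB97M-V/def2-TZVP the methoxymethyl member shows a reaction energy of -84.4 kcal/mol, the dimethoxyboryl member one of -80.8 kcal/mol, so that the methoxymethyl member lies 3.6 kcal/mol lower. The dimethoxyboryl member's reaction energy less the methoxymethyl member's equals the energy of an exchange on paper, in which the dimethoxyboryl member's reaction runs forwards and the methoxymethyl member's backwards. Between M06-2X/def2-TZVP and ωB97M-V/def2-TZVP the shifts in reaction energy are -4.8 kcal/mol for the methoxymethyl member, -3.9 kcal/mol for the dimethoxyboryl member; the difference reads +2.7 kcal/mol at M06-2X/def2-TZVP and +3.6 kcal/mol at ωB97M-V/def2-TZVP and so changes by 0.9 kcal/mol. The count for this class covers 245 pairs built from 172 reactions: this change of level shifts a reaction energy by 4.9 kcal/mol and the difference within a pair by 0.2 kcal/mol, median sizes; in eight pairs out of ten the difference changes by at most 0.6 kcal/mol; ranking is possible at M06-2X/def2-TZVP for 154 pairs: at ωB97M-V/def2-TZVP the ranking comes out the same in 141, opposite in none, too close to call in 13; this pair is one of the pairs counted for the class. For a pair of the class that was not counted, carry the difference at M06-2X/def2-TZVP over unchanged; eight times out of ten the difference at ωB97M-V/def2-TZVP lies within 0.6 kcal/mol of that; in 141 of the 154 ranked pairs the lower member stays the same; for a single reaction energy the median shift is 4.9 kcal/mol: at least twice a difference's 0.2 kcal/mol; the accuracy of either level is not what these counts test. The rule, applied to this pair, misses by 0.9 kcal/mol, outside the 0.6 kcal/mol allowed; the ranking is the same both times: the methoxymethyl member lies lower at M06-2X/def2-TZVP and at ωB97M-V/def2-TZVP.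

How often such an estimate holds was counted on some computed cases of the class; for further cases it may hold less often.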